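The frontier orbitals in question belong to two molecules: partner A is `O=C([C:5]#[N+:7][S-:3])C(F)(F)F`, which bears S3, C5 and N7, and partner B is `C/[CH:6]=[N:2]/c1ccccc1`, which bears N2 and C6. Partner A has the HOMO of partner A at -7.2 eV at B3LYP-D3(BJ)/def2-SVP and the LUMO of partner A at -3.6 eV at B3LYP-D3(BJ)/def2-SVP. Partner B has the HOMO of partner B at -6.2 eV at B3LYP-D3(BJ)/def2-SVP and the LUMO of partner B at -1.0 eV at B3LYP-D3(BJ)/def2-SVP. Which filled orbital lies closer to which empty one? The gap from the HOMO of partner A to the LUMO of partner B at B3LYP-D3(BJ)/def2-SVP, 6.2 eV, is larger than the gap from the HOMO of partner B to the LUMO of partner A at B3LYP-D3(BJ)/def2-SVP, 2.6 eV.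

The reaction as drawn is `O=C(C(F)(F)F)[C:5]#[N+:7][S-:3].C/[CH:6]=[N:2]/c1ccccc1>>C[C@@H:6]1[S:3][N:7]=[C:5](C(=O)C(F)(F)F)[N:2]1c1ccccc1`. The step drawn here, read from left to right, is a 1,3-dipolar cycloaddition of a nitrile sulfide to an imine.

Which bonds change? Two bonds form, C5-N2 and S3-C6. N2-C6 drops to a single bond, and C5-N7 is drawn triple on the left and double on the right. The product holds a five-membered ring. C5 carries the carbonyl group with its trifluoromethyl group, C6 carries a methyl group, and N2 carries a phenyl ring. Do the two new bonds grow in step, or does one come first?

The optimised transition state has C5-N2 at 2.00 Å and S3-C6 at 3.19 Å at the transition state.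

How far has each bond come at the saddle point? Bond orders are Wiberg bond orders in the IAO basis and charges are IAO charges, at B3LYP-D3(BJ)/def2-SVP. C5-N2 stands at 31% of its change in bond order at the transition state, and S3-C6 stands at 9% of its change in bond order. Along the path S3-C6 lags behind C5-N2.

Where does this point lie between the two ends? Along the path the bonds change in one stage, and the transition state is early.

Which partner gives electrons on the way there? Partner B has given up 0.21 e of charge at the transition state, and partner A has taken up 0.21 e of charge at the transition state.

How high is the climb? Energies are given in free energy (harmonic, 1 M) at ωB97M-V/def2-TZVP//B3LYP-D3(BJ)/def2-SVP in the gas phase and a barrier is counted from the separated molecules, unless something else is named. The climb comes out as a 12.2 kcal/mol barrier at ωB97M-V/def2-TZVP//B3LYP-D3(BJ)/def2-SVP in the gas phase, in free energy (harmonic, 1 M), above the separated molecules.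

What does it cost to bend each partner into shape? The electronic distortion energy of partner A at B3LYP-D3(BJ)/def2-SVP in the gas phase, 13.2 kcal/mol, is larger than that of partner B, 2.2 kcal/mol. Next comes an electronic interaction energy of -20.2 kcal/mol between the two distorted partners at the transition state at B3LYP-D3(BJ)/def2-SVP in the gas phase.

Where does the step end? The calculation gives a -35.1 kcal/mol reaction energy at ωB97M-V/def2-TZVP//B3LYP-D3(BJ)/def2-SVP in the gas phase, in free energy (harmonic, 1 M), between the separate, relaxed molecules of the two sides.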